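Question: how does the barrier for the opening of `C[C:1]1=[C:6](C)[C@@H:8](O)[C:4]1=O` to `CC(=C=O)/C(C)=C/O` move when the same saddle point is evaluated at other levels of theory?

Answer. One bond has to break: C8-C4, the ring bond between the carbon that carries the hydroxyl group and the carbonyl carbon. No new bond is made between atoms that were unconnected. The other changes lie in the remaining ring bonds. C8-C6 rises to a double bond, C6-C1 drops to a single bond, and C4-C1 rises to a double bond, which turns the carbonyl carbon C4 into the central atom of a cumulated unit joined to C1. With labels the step is written `C[C:1]1=[C:6](C)[C@@H:8](O)[C:4]1=O>>C[C:1](=[C:4]=O)/[C:6](C)=[CH:8]/O`. At the saddle point the reacting atoms C1, C6, C8 and C4 form a ring of four atoms. The saddle point and the minima on both sides of it were optimised at B3LYP-D3(BJ)/def2-SVP in the gas phase; every other level enters as a single point on those geometries.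

Two things are open. How high is the climb at the level of the geometries, and what do the other two levels make of it? How does the open-chain product lie relative to the ring?

For the energies that answer this, barriers are counted from the minimum at the reactant end of the path; unless something else is named they are given in electronic energy, in the gas phase, at B3LYP-D3(BJ)/def2-SVP. According to the calculation, on the geometries optimised at B3LYP-D3(BJ)/def2-SVP, the saddle point's and those of the minima on both sides, the barrier in electronic energy above the minimum at the reactant end of the path in the gas phase comes to 23.6 kcal/mol at B3LYP-D3(BJ)/def2-SVP, 27.3 kcal/mol at M06-2X/def2-TZVP and 28.2 kcal/mol at ωB97M-V/def2-TZVP.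

Next come the energies of the product against the ring. For the geometry's own level the calculation gives a 2.2 kcal/mol reaction energy in electronic energy between the minima at the two ends of the path at B3LYP-D3(BJ)/def2-SVP in the gas phase. The next level in the same order yields a 2.8 kcal/mol reaction energy in electronic energy between the minima at the two ends of the path at M06-2X/def2-TZVP//B3LYP-D3(BJ)/def2-SVP in the gas phase. From the third level the calculation gives a 5.5 kcal/mol reaction energy in electronic energy between the minima at the two ends of the path at ωB97M-V/def2-TZVP//B3LYP-D3(BJ)/def2-SVP in the gas phase.

What remains is the shift of the barrier, level by level. In the calculation, set against B3LYP-D3(BJ)/def2-SVP, M06-2X/def2-TZVP//B3LYP-D3(BJ)/def2-SVP raises the barrier, counted from the minimum at the reactant end of the path, by 3.7 kcal/mol, both in electronic energy in the gas phase. For the third level, set against B3LYP-D3(BJ)/def2-SVP, ωB97M-V/def2-TZVP//B3LYP-D3(BJ)/def2-SVP raises the barrier, counted from the minimum at the reactant end of the path, by 4.6 kcal/mol, both in electronic energy in the gas phase.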